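The bonds to be made and broken stand in the reaction as drawn: `C[CH:4]([C:2](O)=[O:7])[CH:3](O)[OH:1]>>O[CH:3]=[O:1].C[CH:4]=[C:2](O)[OH:7]`. In this step, as in every member of its class, a hydrogen-oxygen bond forms, a carbon-carbon bond breaks, a hydrogen-oxygen bond breaks, a carbon-carbon single bond becomes a double bond, a carbon-oxygen single bond becomes a double bond and a carbon-oxygen double bond becomes a single bond; the members are steps that start from one molecule, all from two public data sets and recomputed here. The sorting looks at the changing bonds and at which of them share an atom, at nothing beyond in the molecule; the members hold up to 10 non-hydrogen atoms. O7-H1 forms, while O1-H1 and C3-C4 break; C3-O1 rises to a double bond, C4-C2 rises to a double bond, and C2-O7 drops to a single bond. The reactant is one molecule, a substituted propanoic acid. C2 is its carboxyl carbon and carries the carbonyl oxygen O7 and a hydroxyl group. C4, the carbon joined to C2, bears a methyl group and one hydrogen, and its remaining bond goes to C3. C3 is a geminal diol carbon: it carries one hydrogen, the hydroxyl oxygen O1 with its hydrogen H1, and a further hydroxyl group. At the saddle point the reacting atoms form a ring of six: O1, H1, O7, C2, C4 and C3. Two molecules result. One is formic acid, in which C3 bears one hydrogen, a hydroxyl group and the double-bonded O1. The other is an enediol with the new double bond C4-C2: C4 bears the methyl group and its hydrogen, and C2 bears two hydroxyl groups, one of them the new O7-H1. Measured from the minimum at the reactant end of the path, the two barriers share one level, B3LYP-D3(BJ)/def2-SVP, which also gave geometries and harmonic frequencies; the gas counts as ideal, 1 atm, 298.15 K; in this class one molecule passes through the saddle point. Zero-point energy, thermal enthalpy and entropy all change on the way up; the first two changes, and minus the temperature times the third, make the electronic barrier a free energy of activation. -4.3 kcal/mol: that is the correction of this step, whose barrier is 34.5 kcal/mol in electronic energy and 30.2 kcal/mol in free energy. 31 steps counted for the class: a median correction of -3.6 kcal/mol, four in five between -4.3 kcal/mol and -1.4 kcal/mol; this step's correction lies at the lower end of that range. With 3.6 kcal/mol taken off, the electronic barrier met the barrier in free energy within 2.2 kcal/mol in at least four of five counted steps; the same serves for a further step of the class. Tried on this step: 34.5 kcal/mol with 3.6 kcal/mol taken off comes to 30.9 kcal/mol; the calculation gives 30.2 kcal/mol: 0.7 kcal/mol off, inside the margin.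

How often such an estimate holds was counted on some computed cases of the class; for further cases it may hold less often.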